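A methoxy group and a dimethylsilyl group sit at opposite ends of the three-carbon chain of the reactant in `CO/[CH:6]=[CH:9]/[CH2:7][SiH:5](C)C>>CO[C@@H:6]([CH:9]=[CH2:7])[SiH:5](C)C`. The step drawn here, read from left to right, is a 1,3-silyl shift of an allylsilane.

The chain of the reactant runs through C6, C9 and C7. C6 bears the methoxy group and one hydrogen, and a double bond joins it to C9, which bears one hydrogen. C7 is a methylene carbon, joined by a single bond to C9 and by a second single bond to Si5. Si5 carries two methyl groups and one hydrogen, and these three substituents stay on silicon on both sides of the arrow. The double bond is drawn with the methoxy group on one side and the silyl-bearing methylene on the other. The reactant as drawn has no stereocentre, and neither molecule has a ring or a formal charge.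

The changes are confined to four atoms: Si5, C6, C7 and C9. Si5-C7 breaks. Si5-C6 forms, and this new bond joins silicon to the carbon that carries the methoxy group. C7-C9 rises to a double bond. C9-C6 drops to a single bond. The carbon-oxygen bonds of the methoxy group and the bonds from silicon to its methyl groups are untouched, and every hydrogen stays on the atom that bore it in the reactant.

New in the product are a terminal vinyl group, made up of C9 and C7, and a stereocentre at C6, which now bears hydrogen, the methoxy group, silicon and that vinyl group, and is drawn with one defined configuration.

B3LYP-D3(BJ)/def2-SVP, gas phase, for energies, geometries and harmonic frequencies alike; in this class one molecule passes through the saddle point, and both barriers count from the reactant at its lowest located minimum. Zero-point energy is what a molecule's vibrations keep at absolute zero; a barrier takes in its change from starting point to saddle point. In electronic energy 57.5 kcal/mol, with zero-point energy 56.0 kcal/mol: this reaction's correction comes to -1.5 kcal/mol. Over 145 counted reactions of the class: a median of -1.1 kcal/mol, -1.3 kcal/mol to -0.9 kcal/mol for four in five. For a further reaction of the class: its electronic barrier less 1.1 kcal/mol, margin 0.2 kcal/mol: enough in at least four of five counted reactions. Here: 57.5 kcal/mol less 1.1 kcal/mol leaves 56.4 kcal/mol, against 56.0 kcal/mol computed: 0.4 kcal/mol apart, outside the margin.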